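`COC(=O)[CH:4]=[N+:5]=[N-:8].C/[CH:2]=[CH:7]/C=O`

Two bonds have to be made in this step: C4-C2 forms and N8-C7 forms, and no bond of the drawn structures is broken outright. The reacting molecules are the diazo compound `COC(=O)[CH:4]=[N+:5]=[N-:8]`, in which C4 bears the ester group and is joined through N5 to the terminal N8, and the alkene `C/[CH:2]=[CH:7]/C=O`, in which C2 bears the methyl group and C7 the aldehyde group. In the product `COC(=O)[C@@H:4]1[N:5]=[N:8][C@@H:7](C=O)[C@@H:2]1C` the carbon end of the diazo unit has been joined to the methyl-bearing carbon and the nitrogen end to the aldehyde-bearing carbon. C4-N5 drops to a single bond and C2-C7 drops to a single bond as drawn. At the saddle point the reacting atoms C4, N5, N8, C7 and C2 form a ring of five atoms.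

The saddle point and the minima on both sides of it were optimised at B3LYP-D3(BJ)/def2-SVP in the gas phase; every other level discussed below is a single point on those geometries. What is open is a matter of numbers. How high is the barrier of this step, and by how much does the answer differ when the level is changed? On conventions, barriers are counted from the separated molecules; unless something else is named they are given in electronic energy, in the gas phase, at B3LYP-D3(BJ)/def2-SVP.

The shifts come before the barriers, one functional after another and, within each, one basis set after the other. To begin with the level closest in name to the geometry's own, set against B3LYP-D3(BJ)/def2-SVP, PBE0-D3(BJ)/def2-SVP//B3LYP-D3(BJ)/def2-SVP moves the barrier, counted from the separated molecules, by 0.9 kcal/mol, which counts as about the same, both in electronic energy in the gas phase. With the triple-zeta basis set, set against B3LYP-D3(BJ)/def2-SVP, PBE0-D3(BJ)/def2-TZVP//B3LYP-D3(BJ)/def2-SVP raises the barrier, counted from the separated molecules, by 2.4 kcal/mol, both in electronic energy in the gas phase. Turning to the range-separated hybrid, set against B3LYP-D3(BJ)/def2-SVP, ωB97X-D/def2-SVP//B3LYP-D3(BJ)/def2-SVP raises the barrier, counted from the separated molecules, by 2.7 kcal/mol, both in electronic energy in the gas phase. For its counterpart, set against B3LYP-D3(BJ)/def2-SVP, ωB97X-D/def2-TZVP//B3LYP-D3(BJ)/def2-SVP raises the barrier, counted from the separated molecules, by 6.8 kcal/mol, both in electronic energy in the gas phase. For the remaining level, set against B3LYP-D3(BJ)/def2-SVP, M06-2X/def2-TZVP//B3LYP-D3(BJ)/def2-SVP raises the barrier, counted from the separated molecules, by 6.0 kcal/mol, both in electronic energy in the gas phase.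

What these shifts show concerns this saddle point and these levels alone; which of the values stands closest to the true barrier is a question that the calculations leave open. The geometry's own level yields an 11.4 kcal/mol barrier in electronic energy above the separated molecules at B3LYP-D3(BJ)/def2-SVP in the gas phase. The single points then give a 10.5 kcal/mol barrier in electronic energy above the separated molecules at PBE0-D3(BJ)/def2-SVP//B3LYP-D3(BJ)/def2-SVP in the gas phase. Next stands a 13.8 kcal/mol barrier in electronic energy above the separated molecules at PBE0-D3(BJ)/def2-TZVP//B3LYP-D3(BJ)/def2-SVP in the gas phase. The fourth entry is a 14.0 kcal/mol barrier in electronic energy above the separated molecules at ωB97X-D/def2-SVP//B3LYP-D3(BJ)/def2-SVP in the gas phase. It is accompanied by an 18.2 kcal/mol barrier in electronic energy above the separated molecules at ωB97X-D/def2-TZVP//B3LYP-D3(BJ)/def2-SVP in the gas phase. The series closes with a 17.4 kcal/mol barrier in electronic energy above the separated molecules at M06-2X/def2-TZVP//B3LYP-D3(BJ)/def2-SVP in the gas phase.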